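The reactant end of the path holds the two partners of the step drawn as `c1ccc([N+:1](=[CH2:9])[O-:7])cc1.CCOC[C:8]#[CH:6]>>CCOC[C:8]1=[CH:6][O:7][N:1](c2ccccc2)[CH2:9]1`. In the left partner, N1 carries a phenyl ring and a formal positive charge. It is joined to O7, which bears a formal negative charge, and by a double bond to the methylene carbon C9. In the right partner, C8 and C6 are joined by a triple bond. C6 is the terminal carbon with its one hydrogen, and C8 bears the ethoxymethyl group.

The step drawn here, read from left to right, is a 1,3-dipolar cycloaddition of a nitrone to an alkyne.

The drawing says which atoms have to meet. Two bonds form, C9-C8 and O7-C6. The three atoms C9, N1 and O7 form a chain, and each end of that chain finds one end of the triple bond: C9 meets C8, the carbon with the substituent, and O7 meets C6, the carbon with the hydrogen. C9-N1 drops to a single bond, and C8-C6 is drawn as a double bond on the right.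

The drawn product holds a ring of five atoms, with nitrogen and oxygen as neighbours. Going round it, one meets N1, O7, C6, C8 and C9, and then N1 again. The phenyl ring stays on N1, the ethoxymethyl group stays on C8, and C6 keeps its hydrogen.

Energies and bond orders enter here. What follows is electronic energy at B3LYP-D3(BJ)/def2-SVP in the gas phase, with each barrier counted from the complex of the two partners, wherever nothing else is named. By bond order is meant the Wiberg bond order in the IAO basis, by charge the IAO charge.

Where does the transition state lie? The transition state comes at 41% of the stretch of the path in which the bonds change.

What separates C9 from C8, and O7 from C6, at that summit? The point at 41% of the stretch of the path in which the bonds change has an electronic energy at B3LYP-D3(BJ)/def2-SVP in the gas phase of 13.5 kcal/mol above the complex of the two partners, with 2.22 Å for C9-C8 (bond order 0.32), 2.15 Å for O7-C6 (0.29).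

How high is the summit? The calculation gives a barrier of 13.5 kcal/mol in electronic energy above the complex of the two partners at B3LYP-D3(BJ)/def2-SVP in the gas phase. Beside it stands a barrier of 16.8 kcal/mol in electronic energy above the complex of the two partners at ωB97M-V/def2-TZVP//B3LYP-D3(BJ)/def2-SVP in the gas phase.

How far have the bond changes come at the summit? Judged by how far the bond changes have come at the transition state, 29% on average (under 40% early, over 60% late), the transition state is early; the per cent of the stretch says where it lies on the way, which is another measure.

The path has a single stage. On the product side of the summit, the atoms to look at are again the pairs C9, C8 and O7, C6.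

What do C9-C8 and O7-C6 show there? The point at 97% of the stretch of the path in which the bonds change has an electronic energy at B3LYP-D3(BJ)/def2-SVP in the gas phase of 32.7 kcal/mol below the complex of the two partners, with 1.56 Å for C9-C8 (bond order 0.96), 1.46 Å for O7-C6 (0.97). From the point at 97% of that stretch the energy has 13.2 kcal/mol yet to fall to the minimum at the product end of the path. The step has a -45.9 kcal/mol reaction energy in electronic energy between the minima at the two ends of the path at B3LYP-D3(BJ)/def2-SVP in the gas phase.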